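How high is the barrier of this step, and how much does the number differ from one level of theory to the next?

Start with the ring of atoms in which the bonds change, and read it off the step itself: `N#CC[N:2]=[N+:6]=[N-:3].COC(OC)[C:4](C)=[CH2:7]>>COC(OC)[C@:4]1(C)[N:2](CC#N)[N:6]=[N:3][CH2:7]1`. At the saddle point the reacting atoms N2, N6, N3, C7 and C4 form a ring of five atoms. As drawn, from left to right, this step is a 1,3-dipolar cycloaddition of an azide to an alkene.

Look at the left side. N2 carries the cyanomethyl group and stands at one end of the azide chain, N6 is the middle nitrogen with the positive formal charge, and N3 is the other end with the negative formal charge. In the alkene, C4 bears a methyl group and the dimethoxymethyl group, while C7 is the methylene end. On the right side, N2 is bonded to C4 and N3 is bonded to C7. So two bonds form, N2-C4 and N3-C7. C4-C7 drops to a single bond. N2-N6 drops to a single bond as well. The cyano group and the two methoxy groups stay as drawn.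

The saddle point and the minima on both sides were optimised at B3LYP-D3(BJ)/def2-SVP. Every other level in this answer is a single point on those structures. What does it cost to reach that saddle point from the two molecules? What energy separates the two ends of the step? And what do the other levels make of the very same structures?

One convention comes ahead of the energies: unless the sentence names something else, read every energy as electronic energy at B3LYP-D3(BJ)/def2-SVP in the gas phase and every barrier as measured from the separated molecules. The climb to the saddle point comes out as a 9.8 kcal/mol barrier at B3LYP-D3(BJ)/def2-SVP in the gas phase, in electronic energy, above the separated molecules. Between the two ends of the step lies a -33.4 kcal/mol reaction energy at B3LYP-D3(BJ)/def2-SVP in the gas phase, in electronic energy, between the separate, relaxed molecules of the two sides.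

Now keep those structures and take PBE0-D3(BJ)/def2-TZVP next. There the saddle point comes with a 14.4 kcal/mol barrier at PBE0-D3(BJ)/def2-TZVP//B3LYP-D3(BJ)/def2-SVP in the gas phase, in electronic energy, above the separated molecules. The step as a whole carries a -33.9 kcal/mol reaction energy at PBE0-D3(BJ)/def2-TZVP//B3LYP-D3(BJ)/def2-SVP in the gas phase, in electronic energy, between the separate, relaxed molecules of the two sides. Going from B3LYP-D3(BJ)/def2-SVP to PBE0-D3(BJ)/def2-TZVP//B3LYP-D3(BJ)/def2-SVP, in electronic energy in the gas phase, raises the barrier, counted from the separated molecules, by 4.6 kcal/mol.

The remaining level is ωB97X-D/def2-SVP. The climb here comes out as a 14.1 kcal/mol barrier at ωB97X-D/def2-SVP//B3LYP-D3(BJ)/def2-SVP in the gas phase, in electronic energy, above the separated molecules. The step as a whole now carries a -40.4 kcal/mol reaction energy at ωB97X-D/def2-SVP//B3LYP-D3(BJ)/def2-SVP in the gas phase, in electronic energy, between the separate, relaxed molecules of the two sides. Going from B3LYP-D3(BJ)/def2-SVP to ωB97X-D/def2-SVP//B3LYP-D3(BJ)/def2-SVP, in electronic energy in the gas phase, raises the barrier, counted from the separated molecules, by 4.3 kcal/mol.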